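`C[Si](C)(C)[C:4]1=[C:2](Cl)[C@H:5]2CC[C@@H:3]1[C:9]2=[O:6]`

The carbonyl carbon C9 is the bridge here: it is bonded to C3 and C5, and O6 is its oxygen. C3 is next to C4, which carries the trimethylsilyl group. C5 is next to C2, which carries the chlorine. C4 and C2 share the ring double bond, and two methylene groups link C5 and C3, closing a six-membered ring. Written out, the step is `C[Si](C)(C)[C:4]1=[C:2](Cl)[C@H:5]2CC[C@@H:3]1[C:9]2=[O:6]>>C[Si](C)(C)[C:4]1=[CH:3]CC[CH:5]=[C:2]1Cl.[C-:9]#[O+:6]`. As drawn, from left to right, this step is a cheletropic loss of carbon monoxide from a cyclic ketone to a diene.

Reading the two sides: C5-C9 and C3-C9 break, so two bonds break and none forms as drawn. C5-C2 rises to a double bond, C4-C3 rises to a double bond, C9-O6 rises to a triple bond, and C2-C4 drops to a single bond. C9 and O6 leave as carbon monoxide, while the trimethylsilyl group and the chlorine stay on C4 and C2.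

For my later self: the saddle point and the minima on both sides were optimised at B3LYP-D3(BJ)/def2-SVP, and every other level here is a single point on those geometries. So, three open questions. How high is the saddle point above the reactant? What is the energy of the step from one side to the other? And how far do these two numbers differ from level to level?

The level is B3LYP-D3(BJ)/def2-SVP in the gas phase, the energies are given in electronic energy and a barrier is counted from the reactant at its lowest located minimum, unless something else is named. The climb to the saddle point comes out in the calculation as a barrier of 34.5 kcal/mol at B3LYP-D3(BJ)/def2-SVP in the gas phase, in electronic energy, above the reactant at its lowest located minimum. The step as a whole comes with a 12.5 kcal/mol reaction energy at B3LYP-D3(BJ)/def2-SVP in the gas phase, in electronic energy, between the separate, relaxed molecules of the two sides.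

Now the single points, one at a time, each with its shift beside it. The next one has a barrier of 39.5 kcal/mol at PBE0-D3(BJ)/def2-TZVP//B3LYP-D3(BJ)/def2-SVP in the gas phase, in electronic energy, above the reactant at its lowest located minimum. For the two sides of the step, the computed value is a 19.1 kcal/mol reaction energy at PBE0-D3(BJ)/def2-TZVP//B3LYP-D3(BJ)/def2-SVP in the gas phase, in electronic energy, between the separate, relaxed molecules of the two sides. Going from B3LYP-D3(BJ)/def2-SVP to PBE0-D3(BJ)/def2-TZVP//B3LYP-D3(BJ)/def2-SVP, in electronic energy in the gas phase, raises the barrier, counted from the reactant at its lowest located minimum, by 5.0 kcal/mol.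

Two single points remain, and I take them in turn. One of them carries a barrier of 40.6 kcal/mol at ωB97X-D/def2-TZVP//B3LYP-D3(BJ)/def2-SVP in the gas phase, in electronic energy, above the reactant at its lowest located minimum. Beside it stands an 11.8 kcal/mol reaction energy at ωB97X-D/def2-TZVP//B3LYP-D3(BJ)/def2-SVP in the gas phase, in electronic energy, between the separate, relaxed molecules of the two sides. Going from B3LYP-D3(BJ)/def2-SVP to ωB97X-D/def2-TZVP//B3LYP-D3(BJ)/def2-SVP, in electronic energy in the gas phase, raises the barrier, counted from the reactant at its lowest located minimum, by 6.1 kcal/mol.

The last one carries a barrier of 38.3 kcal/mol at ωB97M-V/def2-TZVP//B3LYP-D3(BJ)/def2-SVP in the gas phase, in electronic energy, above the reactant at its lowest located minimum. Its value for the two sides is a 9.4 kcal/mol reaction energy at ωB97M-V/def2-TZVP//B3LYP-D3(BJ)/def2-SVP in the gas phase, in electronic energy, between the separate, relaxed molecules of the two sides. Going from B3LYP-D3(BJ)/def2-SVP to ωB97M-V/def2-TZVP//B3LYP-D3(BJ)/def2-SVP, in electronic energy in the gas phase, raises the barrier, counted from the reactant at its lowest located minimum, by 3.8 kcal/mol.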